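The bonds to be made and broken are read from `c1ccc([C:1]2=[N:4][C@@H:5](c3ccco3)[CH2:2]2)cc1>>c1ccc([C:1](/[N:4]=[CH:5]\c2ccco2)=[CH2:2])cc1`. Counting the connections on both sides, nothing new is joined: no two atoms that stand apart in the reactant are bonded in the product. One connection is lost: C2-C5 breaks. The remaining changes concern bond order alone.

What is the starting structure? The reactant `c1ccc([C:1]2=[N:4][C@@H:5](c3ccco3)[CH2:2]2)cc1` is a four-membered ring of three carbons and one nitrogen, with one double bond in it. C1 carries the phenyl ring and is double-bonded to N4. C2 is the methylene carbon. C5 carries one hydrogen and the furan ring, attached through the furan carbon next to the oxygen.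

What becomes of the atoms that lose a partner? Cutting C2-C5 leaves C2 and C5 each one bond short. C2 makes up the loss at its remaining ring neighbour: C2-C1 rises to a double bond. C5 does the same at its ring neighbour: N4-C5 rises to a double bond. Counted on C1, that makes five bonds unless C1-N4 drops to a single bond, and this is what the drawn product shows.

What stands at the end of the step? The product `[CH2:2]=[C:1](/[N:4]=[CH:5]\c1ccco1)c1ccccc1` is an open chain running C2, C1, N4, C5, with a double bond at each end and a single bond in the middle. The phenyl ring stays on C1 and the furan ring stays on C5. No hydrogen changes its atom: C2 keeps two and C5 keeps one. C5 is a stereocentre in the reactant as drawn and is none in the product.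

How high is the saddle point on the way to this chain?

No structure was relaxed in a solvent: each number there rests on single points at the gas-phase geometries and is set against the gas phase; energies are electronic, at B3LYP-D3(BJ)/def2-SVP, the barrier counted from the minimum at the reactant end of the path; 0.5 kcal/mol or less counts as about the same.

The calculation gives the ring opening a barrier of 34.5 kcal/mol in the gas phase.

With the conductor-like model, acetonitrile raises the barrier by 0.3 kcal/mol; toluene raises it by 0.1 kcal/mol: both count as about the same as in the gas phase.

With SMD, acetonitrile raises the barrier by 1.4 kcal/mol; toluene raises it by 1.1 kcal/mol.

The two continuum models part most for acetonitrile: SMD gives a barrier 1.1 kcal/mol higher than the conductor-like model.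

Charges are IAO charges.

The labelled atoms are the phenyl-bearing carbon C1, the methylene carbon C2, the nitrogen N4 and the furan-bearing carbon C5; at them C2-C5 breaks, C2-C1 and N4-C5 each rise to a double bond, and C1-N4 drops to a single bond.

Signs aside, the labelled atoms bear about as much charge at the transition state as at the reactant end of the path.

Take 100 steps computed alike whose labelled atoms bear about as much charge, signs aside, at the transition state: acetonitrile in the conductor-like model lowers the barrier in 46 of them, leaves it about the same in 36 and raises it in 18; this step is among the 36 with about the same barrier; in SMD acetonitrile raises this step's barrier.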